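`CCc1ccc(/[N:9]=[C:4](\C)[N:1]=[N+:7]=[N-:6])cc1`

What can be read off the structures? N9 carries a para-ethylphenyl ring and is doubly bonded to C4 as drawn. C4 carries a methyl group and is joined to N1, where an azide chain begins that runs through N7 to its end at N6. The step reads `CCc1ccc(/[N:9]=[C:4](\C)[N:1]=[N+:7]=[N-:6])cc1>>CCc1ccc(-[n:9]2[c:4](C)[n:1][n:7][n:6]2)cc1`.

What happens in it? The bond N9-N6 forms and closes the chain on itself. The product holds a five-membered ring.

The step drawn here, read from left to right, is an azide-tetrazole ring closure.

What might one foresee from these structures? The forecaster reasoned that bending the azide unit and bringing N9 within range of N6 would set the barrier. It reasoned that the mild donor ethylphenyl group would make the lone pair on N9 readier to attack and lower the barrier somewhat. The forecaster concluded that the ring closure should be easy. The forecaster expected the closed ring to lie below the open azide. It reasoned that the new sigma bond and the ring would outweigh the loss of the azide's cumulated pi bonds.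

How high is the climb? For all that comes, barriers are counted from the minimum at the reactant end of the path; unless something else is named they are given in electronic energy, in the gas phase, at ωB97M-V/def2-TZVP//B3LYP-D3(BJ)/def2-SVP. The calculation finds a barrier of 14.7 kcal/mol in electronic energy above the minimum at the reactant end of the path at ωB97M-V/def2-TZVP//B3LYP-D3(BJ)/def2-SVP in the gas phase. Concerning that height, the blind forecast of 17.0 kcal/mol for the barrier in electronic energy above the minimum at the reactant end of the path at ωB97M-V/def2-TZVP//B3LYP-D3(BJ)/def2-SVP in the gas phase came out 2.3 kcal/mol too high.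

What does the kind of energy do to this figure? The first correction yields a barrier of 14.2 kcal/mol in electronic energy with zero-point energy above the minimum at the reactant end of the path at ωB97M-V/def2-TZVP//B3LYP-D3(BJ)/def2-SVP in the gas phase.

The enthalpy of activation is the heat content of the saddle point minus that of the starting minimum, with vibrational and thermal terms included. Here the climb stands at a barrier of 13.7 kcal/mol in enthalpy above the minimum at the reactant end of the path at ωB97M-V/def2-TZVP//B3LYP-D3(BJ)/def2-SVP in the gas phase.

Next comes a barrier of 14.8 kcal/mol in free energy (harmonic, 1 atm) above the minimum at the reactant end of the path at ωB97M-V/def2-TZVP//B3LYP-D3(BJ)/def2-SVP in the gas phase. The treatment of low modes then yields a barrier of 14.7 kcal/mol in free energy (low modes after Grimme, 1 atm) above the minimum at the reactant end of the path at ωB97M-V/def2-TZVP//B3LYP-D3(BJ)/def2-SVP in the gas phase. Changing the standard state gives a barrier of 14.8 kcal/mol in free energy (harmonic, 1 M) above the minimum at the reactant end of the path at ωB97M-V/def2-TZVP//B3LYP-D3(BJ)/def2-SVP in the gas phase. With both changes the figure is a barrier of 14.7 kcal/mol in free energy (low modes after Grimme, 1 M) above the minimum at the reactant end of the path at ωB97M-V/def2-TZVP//B3LYP-D3(BJ)/def2-SVP in the gas phase.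

What do other levels make of the same geometries? With the saddle point and the minima on both sides kept as optimised at B3LYP-D3(BJ)/def2-SVP, the barrier in electronic energy above the minimum at the reactant end of the path in the gas phase comes to 13.9 kcal/mol at B3LYP-D3(BJ)/def2-SVP, 12.7 kcal/mol at B3LYP/6-31G(d), 15.0 kcal/mol at ωB97X-D/6-311+G(d,p), 16.0 kcal/mol at ωB97X-D/def2-TZVP and 14.7 kcal/mol at ωB97M-V/def2-TZVP.

Each of the three remaining shifts is counted against the level of the geometries. For the first of them, in electronic energy in the gas phase, the change from B3LYP-D3(BJ)/def2-SVP to B3LYP/6-31G(d)//B3LYP-D3(BJ)/def2-SVP lowers the barrier, counted from the minimum at the reactant end of the path, by 1.2 kcal/mol. For the second, in electronic energy in the gas phase, the change from B3LYP-D3(BJ)/def2-SVP to ωB97X-D/6-311+G(d,p)//B3LYP-D3(BJ)/def2-SVP raises the barrier, counted from the minimum at the reactant end of the path, by 1.1 kcal/mol. For the third, in electronic energy in the gas phase, the change from B3LYP-D3(BJ)/def2-SVP to ωB97X-D/def2-TZVP//B3LYP-D3(BJ)/def2-SVP raises the barrier, counted from the minimum at the reactant end of the path, by 2.1 kcal/mol.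

Where does the step lead? The level of the geometries reports a reaction energy of -12.5 kcal/mol in electronic energy between the minima at the two ends of the path at B3LYP-D3(BJ)/def2-SVP in the gas phase. The calculation also records a reaction energy of -18.8 kcal/mol in electronic energy between the minima at the two ends of the path at ωB97M-V/def2-TZVP//B3LYP-D3(BJ)/def2-SVP in the gas phase. The blind forecast of -15.0 kcal/mol for the reaction energy in electronic energy between the minima at the two ends of the path at ωB97M-V/def2-TZVP//B3LYP-D3(BJ)/def2-SVP in the gas phase came out 3.8 kcal/mol too high.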